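`C/[N+:7]([CH2-:3])=[CH:2]/[C:6](C)=O.COB(OC)[C:1]#[CH:9]`

One group separates these two reactions, and it stands on C1: the bromo member has a bromine atom there, the dimethoxyboryl member a boron atom bearing two methoxy groups. The dimethoxyboryl member, drawn with labels, runs `C/[N+:7]([CH2-:3])=[CH:2]/[C:6](C)=O.COB(OC)[C:1]#[CH:9]>>COB(OC)[C:1]1=[CH:9][CH2:3][N:7](C)[C@@H:2]1[C:6](C)=O`. The bromo member has the same partner `[CH2-]/[N+](C)=C\C(C)=O` and the same two new bonds.

Read the drawing before trusting any number. In `[CH2-:3]/[N+:7](C)=[CH:2]\[C:6](C)=[O:4]`, N7 joins the methylene end C3 to the carbon C2, and C2 carries the carbonyl carbon C6. Two bonds form, C2-C1 and C3-C9, one at each carbon of the triple bond. The ring that closes in `COB(OC)[C:1]1=[CH:9][CH2:3][N:7](C)[C@@H:2]1[C:6](C)=O` holds five atoms. The varied group thus sits on an atom that gains a bond, and C9 stands next to it.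

What has to be known? Does the group move the barrier at all, and by how much? Does it touch the bond forming at C1, the one forming at C9, both or neither? Where does each step end?

The barrier comes before all of that. Unless something else is named, an energy here is an electronic energy at ωB97M-V/def2-TZVP on geometries from B3LYP-D3(BJ)/def2-SVP in the gas phase, and a barrier is counted from the separated molecules. In the calculation, from the bromo member to the dimethoxyboryl member the barrier in electronic energy above the separated molecules at ωB97M-V/def2-TZVP//B3LYP-D3(BJ)/def2-SVP in the gas phase goes down by 4.8 kcal/mol, from 5.2 kcal/mol to 0.4 kcal/mol.

A barrier by itself names no bond. Each transition state has to be read bond by bond. Bond orders are Wiberg bond orders in the IAO basis and charges are IAO charges, at B3LYP-D3(BJ)/def2-SVP. As to the position on the path, the transition state is early in both members.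

The group stands on C1. The bond to ask about next is C2-C1. How far has it come in each member? The share of its change in bond order that C2-C1 has made at the transition state of the bromo member, 18%, and that at the transition state of the dimethoxyboryl member, 13%, are about the same.

Now the other new bond, at the other end of the triple bond, where C9 meets C3. How far has C3-C9 come? The share of its change in bond order that C3-C9 has made at the transition state of the dimethoxyboryl member, 34%, is larger than that at the transition state of the bromo member, 22%. A comparison across members still leaves open how each member divides its own work. Which of the two new bonds has come further within each transition state? At the transition state of the dimethoxyboryl member, C3-C9 is further along than C2-C1, while at the transition state of the bromo member, C3-C9 and C2-C1 are about equally far along.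

Bonds are one measure and charge is another. What sits on the two carbons of the triple bond at these transition states? Take C1 itself: the charge on C1 at the transition state of the dimethoxyboryl member, -0.16 e, is more positive than that at the transition state of the bromo member, -0.20 e. For its neighbour, the charge on C9 at the transition state of the bromo member, -0.25 e, is more negative than that at the transition state of the dimethoxyboryl member, -0.21 e.

Then the end of the path: what does each step deliver once the ring stands? The reaction energy in electronic energy between the separate, relaxed molecules of the two sides at ωB97M-V/def2-TZVP//B3LYP-D3(BJ)/def2-SVP in the gas phase for the dimethoxyboryl member, -65.9 kcal/mol, is higher than that for the bromo member, -77.7 kcal/mol.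

One more check concerns the method. The barrier in electronic energy above the separated molecules at B3LYP-D3(BJ)/def2-SVP in the gas phase for the bromo member, 1.5 kcal/mol, is higher than that for the dimethoxyboryl member, -5.9 kcal/mol.

One quantity remains to hold against the barriers. Does the progress of C3-C9 at the transition state go along with the barrier here?

In this pair the lower barrier in electronic energy above the separated molecules at ωB97M-V/def2-TZVP//B3LYP-D3(BJ)/def2-SVP in the gas phase goes with the larger share of its change in bond order that C3-C9 has made at the transition state.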